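`C/[CH:1]=[C:5](C)\[C:3](N)=[CH:9]/N`

A: Start with the bonds. C9-C1 forms, and that is the one new bond. Within the chain, C3-C9 drops to a single bond, C3-C5 rises to a double bond, and C5-C1 drops to a single bond.

B: Show me the structures.

A: The open chain is `C/[CH:1]=[C:5](C)\[C:3](N)=[CH:9]/N`, and the product is `C[CH:1]1[C:5](C)=[C:3](N)[CH:9]1N`. The two ends of the carbon chain, C1 and C9, join, so a ring closes. C1 bears a methyl group, C5 a methyl group, C3 an amino group and C9 an amino group.

B: And the shape at the saddle point?

A: There the reacting atoms C1, C5, C3 and C9 form a ring of four atoms.

B: Where do the geometries come from?

A: The saddle point and the minima on both sides of it were optimised at B3LYP-D3(BJ)/def2-SVP in the gas phase. The other two levels are single points on those structures.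

B: Then my questions are plain. How high is the barrier for this closure? By how much does the number differ once the dispersion term is left out, and once the other level with its own basis set takes over? Before any energy, though, give me the convention.

A: Here it is: unless something else is named, an energy here is an electronic energy at B3LYP-D3(BJ)/def2-SVP in the gas phase, and a barrier is counted from the minimum at the reactant end of the path.

B: Shifts before absolute values, please. Begin with the level that keeps the basis set.

A: For that one, set against B3LYP-D3(BJ)/def2-SVP, B3LYP/def2-SVP//B3LYP-D3(BJ)/def2-SVP moves the barrier, counted from the minimum at the reactant end of the path, by 0.3 kcal/mol, which counts as about the same, both in electronic energy in the gas phase.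

B: Now the remaining level.

A: Here, set against B3LYP-D3(BJ)/def2-SVP, ωB97M-V/def2-TZVP//B3LYP-D3(BJ)/def2-SVP raises the barrier, counted from the minimum at the reactant end of the path, by 4.0 kcal/mol, both in electronic energy in the gas phase.

B: Good. Now the barriers themselves, in the same order of levels, beginning with the geometry's own.

A: For the closure of C9-C1, the barrier in electronic energy above the minimum at the reactant end of the path in the gas phase, always with the saddle point and the minima on both sides as optimised at B3LYP-D3(BJ)/def2-SVP, comes to 45.5 kcal/mol at B3LYP-D3(BJ)/def2-SVP, 45.2 kcal/mol at B3LYP/def2-SVP and 49.5 kcal/mol at ωB97M-V/def2-TZVP.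

B: That leaves the two ends of the path. How does the ring compare with the open chain in energy at the geometry's own level?

A: The calculation finds a reaction energy of 3.4 kcal/mol in electronic energy between the minima at the two ends of the path at B3LYP-D3(BJ)/def2-SVP in the gas phase.

B: And with the dispersion term left out?

A: The single points yield a reaction energy of 2.0 kcal/mol in electronic energy between the minima at the two ends of the path at B3LYP/def2-SVP//B3LYP-D3(BJ)/def2-SVP in the gas phase.

B: And the third level?

A: That one comes out with a reaction energy of 1.3 kcal/mol in electronic energy between the minima at the two ends of the path at ωB97M-V/def2-TZVP//B3LYP-D3(BJ)/def2-SVP in the gas phase.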